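The ring of atoms in which the bonds change belongs to this reaction: `C/[CH:5]=[CH:7]/[CH:9]=[CH2:6].C1CC1[CH:2]=[O:4]>>C[C@H:5]1[CH:7]=[CH:9][CH2:6][O:4][C@@H:2]1C1CC1`.

The step drawn here, read from left to right, is a hetero-Diels-Alder reaction of a diene with a heterodienophile.

Which molecule brings which atoms? The diene `[CH2:6]=[CH:9]/[CH:7]=[CH:5]/C` brings the four-carbon chain C5, C7, C9, C6, drawn with its double bonds at C5-C7 and C9-C6. The aldehyde `[O:4]=[CH:2]C1CC1` brings C2 and O4, the two ends of its carbon-oxygen double bond.

What sits at these atoms? C5 carries a methyl group and one hydrogen, C7 and C9 one hydrogen each, and C6 is a methylene end. C2 carries a cyclopropyl group and one hydrogen.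

Which bonds are made? Two bonds form: C5-C2 between two carbons, and C6-O4 between carbon and oxygen. At the saddle point the reacting atoms form a ring of six atoms, and the shape is exo, with the cyclopropyl group as reference group.

What becomes of the drawn double bonds? C5-C7 drops to a single bond, as do C9-C6 and C2-O4, and C7-C9 rises to a double bond.

What is new in the product? `C[C@H:5]1[CH:7]=[CH:9][CH2:6][O:4][C@@H:2]1C1CC1` holds a new six-membered ring with one oxygen atom in it, and C5 and C2 are now stereocentres.

B3LYP-D3(BJ)/def2-SVP, gas phase, for energies, geometries and harmonic frequencies alike; in this class two molecules meet at the saddle point, and both barriers count from the separated molecules.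

To the electronic barrier is added the change in zero-point energy, the energy that a molecule's vibrations keep even at absolute zero.

This step has an electronic barrier of 24.6 kcal/mol; with zero-point energy it stands at 26.7 kcal/mol: a correction of +2.1 kcal/mol.

630 steps of the class are counted: their median correction is +2.0 kcal/mol, and four of five run from +1.4 kcal/mol to +2.5 kcal/mol; this step's correction lies inside that range.

On a further step of the class add 2.0 kcal/mol to the electronic barrier and keep a margin of 0.6 kcal/mol: that held in at least four of five counted steps.

24.6 kcal/mol plus 2.0 kcal/mol makes 26.6 kcal/mol; computed: 26.7 kcal/mol; the gap, 0.1 kcal/mol, lies inside the margin.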